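`N#C/[CH:4]=[CH:6]/[CH:8]=[CH2:3].c1ccc([C:7](c2ccccc2)=[S:9])cc1`

Let us start with what stands on the board. On the left we have a chain of four carbons, C4, C6, C8 and C3, with a cyano group sitting directly on C4 and a plain methylene end at C3. Its partner carries two phenyl groups on C7, and C7 is double-bonded to the sulfur S9. Here is the step as drawn: `N#C/[CH:4]=[CH:6]/[CH:8]=[CH2:3].c1ccc([C:7](c2ccccc2)=[S:9])cc1>>N#C[C@@H:4]1[CH:6]=[CH:8][CH2:3][C:7](c2ccccc2)(c2ccccc2)[S:9]1`.

As drawn, from left to right, this step is a hetero-Diels-Alder reaction of a diene with a thiocarbonyl compound.

We can read the changes straight off the drawing. C3-C7 forms, and C4-S9 forms. C6-C8 rises to a double bond, while C3-C8 and C4-C6 each drop to a single bond, and C7-S9 drops to a single bond too. The atoms C4, C6, C8, C3, C7 and S9 make up a six-membered ring in the product, with the sulfur bonded to the carbon bearing the cyano group and to the carbon bearing the two phenyl groups.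

So what do we want to ask? How high is the barrier to this step? How much energy separates the two sides? And how far does each of those numbers differ from one level to another? The saddle point and the minima on both sides were optimised at B3LYP-D3(BJ)/def2-SVP, and each other level we write down is a single-point energy on those structures.

One convention before any energy: what follows is electronic energy at B3LYP-D3(BJ)/def2-SVP in the gas phase, with each barrier counted from the separated molecules, wherever nothing else is named. For the saddle point, the calculation gives a 12.2 kcal/mol barrier in electronic energy above the separated molecules at B3LYP-D3(BJ)/def2-SVP in the gas phase.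

The next two levels on the board share a basis set. One of them gives a 28.4 kcal/mol barrier in electronic energy above the separated molecules at B3LYP/6-31G(d)//B3LYP-D3(BJ)/def2-SVP in the gas phase. Beside it we write a 13.8 kcal/mol barrier in electronic energy above the separated molecules at B3LYP-D3(BJ)/6-31G(d)//B3LYP-D3(BJ)/def2-SVP in the gas phase.

Now we change the functional's name and take two basis sets in turn. Here we write a 10.1 kcal/mol barrier in electronic energy above the separated molecules at PBE0-D3(BJ)/def2-SVP//B3LYP-D3(BJ)/def2-SVP in the gas phase. Its neighbour on the board is a 13.3 kcal/mol barrier in electronic energy above the separated molecules at PBE0-D3(BJ)/def2-TZVP//B3LYP-D3(BJ)/def2-SVP in the gas phase.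

One further name remains, and for it we note a 20.9 kcal/mol barrier in electronic energy above the separated molecules at ωB97X-D/def2-TZVP//B3LYP-D3(BJ)/def2-SVP in the gas phase.

Now the two ends of the path, with the same structures and the same order of levels. We begin with a -25.1 kcal/mol reaction energy in electronic energy between the separate, relaxed molecules of the two sides at B3LYP-D3(BJ)/def2-SVP in the gas phase. Underneath comes a -7.2 kcal/mol reaction energy in electronic energy between the separate, relaxed molecules of the two sides at B3LYP/6-31G(d)//B3LYP-D3(BJ)/def2-SVP in the gas phase. Next stands a -22.7 kcal/mol reaction energy in electronic energy between the separate, relaxed molecules of the two sides at B3LYP-D3(BJ)/6-31G(d)//B3LYP-D3(BJ)/def2-SVP in the gas phase. The following line holds a -34.5 kcal/mol reaction energy in electronic energy between the separate, relaxed molecules of the two sides at PBE0-D3(BJ)/def2-SVP//B3LYP-D3(BJ)/def2-SVP in the gas phase. Then we have a -29.5 kcal/mol reaction energy in electronic energy between the separate, relaxed molecules of the two sides at PBE0-D3(BJ)/def2-TZVP//B3LYP-D3(BJ)/def2-SVP in the gas phase. The column closes with a -26.6 kcal/mol reaction energy in electronic energy between the separate, relaxed molecules of the two sides at ωB97X-D/def2-TZVP//B3LYP-D3(BJ)/def2-SVP in the gas phase.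

Back to the saddle point, then. How large is each shift against the level at which the structures were optimised, and in which direction does it go? Taking the pair that shares a basis set, going from B3LYP-D3(BJ)/def2-SVP to B3LYP/6-31G(d)//B3LYP-D3(BJ)/def2-SVP, in electronic energy in the gas phase, raises the barrier, counted from the separated molecules, by 16.2 kcal/mol. Beside that entry, going from B3LYP-D3(BJ)/def2-SVP to B3LYP-D3(BJ)/6-31G(d)//B3LYP-D3(BJ)/def2-SVP, in electronic energy in the gas phase, raises the barrier, counted from the separated molecules, by 1.6 kcal/mol.

On the next line of the board, going from B3LYP-D3(BJ)/def2-SVP to PBE0-D3(BJ)/def2-SVP//B3LYP-D3(BJ)/def2-SVP, in electronic energy in the gas phase, lowers the barrier, counted from the separated molecules, by 2.1 kcal/mol. With the other basis set under that name, going from B3LYP-D3(BJ)/def2-SVP to PBE0-D3(BJ)/def2-TZVP//B3LYP-D3(BJ)/def2-SVP, in electronic energy in the gas phase, raises the barrier, counted from the separated molecules, by 1.1 kcal/mol.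

And for the last name on our list, going from B3LYP-D3(BJ)/def2-SVP to ωB97X-D/def2-TZVP//B3LYP-D3(BJ)/def2-SVP, in electronic energy in the gas phase, raises the barrier, counted from the separated molecules, by 8.7 kcal/mol.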